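The reactant `C=[C:7]([O:6]C)[C:4](C)=[C:2](N)N` is a chain of conjugated double bonds with its substituents gathered at three neighbouring carbons. C7 carries a methoxy group through O6 and is doubly bonded to a terminal methylene carbon. C4, the carbon in the middle, bears a methyl group. C2 holds two amino groups. In the product `C=[C:7]=[C:4](C)[C:2](N)(N)[O:6]C` the methoxy group stands on C2, which is now saturated and bonded to two nitrogen atoms and to O6, and C7 is the middle carbon of an allene. Reading the two drawings against each other, C2-O6 forms and C7-O6 breaks. C2-C4 drops to a single bond, and C7-C4 rises to a double bond. The reacting atoms C2, C4, C7 and O6 make up a ring of four atoms at the transition state.

What would one expect from the structures alone? The forecaster reasoned that the oxygen would migrate with heterolytic character. It reasoned that the bond at C7 would stretch while positive charge gathered on the three-carbon unit, and that the two nitrogen lone pairs would let C2 carry that charge. The forecaster pictured the oxygen then swinging over and closing onto C2, so the old bond was expected to be largely gone by the time the new one had substance. The forecaster concluded that the path would run in two stages through one saddle point. The forecaster judged the step to be uphill, since the reactant's conjugation would be traded for a cumulated double bond. It reasoned that a shift of this kind with charge separation should meet a high barrier, and that the transition state should come late.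

Two conventions are needed for following the path. On the energies, what follows is electronic energy at B3LYP-D3(BJ)/def2-SVP in the gas phase wherever nothing else is named, with each barrier counted from the minimum at the reactant end of the path. On the bonds, by bond order is meant the Wiberg bond order in the IAO basis, by charge the IAO charge.

The place to begin is the reactant end of the stretch, with attention on the two distances from O6 to the carbons that exchange it: at 3% of the stretch of the path in which the bonds change the electronic energy at B3LYP-D3(BJ)/def2-SVP in the gas phase is 35.5 kcal/mol above the minimum at the reactant end of the path, with C2-O6 at 2.36 Å (bond order 0.04), C7-O6 at 1.50 Å (0.88). The next thing to ask is where the top of the profile lies, and the transition state lies at 43% of the stretch of the path in which the bonds change. There the calculation finds a 61.0 kcal/mol barrier in electronic energy above the minimum at the reactant end of the path at B3LYP-D3(BJ)/def2-SVP in the gas phase. A single-point evaluation on the same geometries gives a 62.8 kcal/mol barrier in electronic energy above the minimum at the reactant end of the path at ωB97M-V/def2-TZVP//B3LYP-D3(BJ)/def2-SVP in the gas phase. Regarding the height, the blind forecast of 42.0 kcal/mol for the barrier in electronic energy above the minimum at the reactant end of the path at B3LYP-D3(BJ)/def2-SVP in the gas phase lies 19.0 kcal/mol under the calculated value.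

How do the two bonds to O6 share the path? C7-O6 reaches half of its change at 34% of the stretch of the path in which the bonds change, and C2-O6 reaches half of its change at 61% of that stretch. Turning to the sequence: the blind forecast that C7-O6 would change before C2-O6 along the path holds: along the path C7-O6 changes before C2-O6. The forecast that the path would run in two stages does not hold: the path runs in one stage. As for the location of the saddle point, the forecast that the transition state would be late does not hold: judged by how far the bond changes have come, the transition state is central.

What remains is the product end, where the same two distances from O6 are again the thing to look at: at 99% of the stretch of the path in which the bonds change the electronic energy at B3LYP-D3(BJ)/def2-SVP in the gas phase is 31.0 kcal/mol above the minimum at the reactant end of the path, with C2-O6 at 1.54 Å (bond order 0.80), C7-O6 at 2.48 Å (0.02).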